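`O=[C:8]1[O:1][C@H:4]2[CH:7]=[CH:2][C@:9]1(C(F)(F)F)[C:3](C1CC1)=[CH:11]2`

What does it do to the loss of carbon dioxide from this bridged lactone when the group on C9 is fluoro in place of trifluoromethyl?

Let us begin with the drawings, before any energy comes in. The trifluoromethyl member is `O=[C:8]1[O:1][C@H:4]2[CH:7]=[CH:2][C@:9]1(C(F)(F)F)[C:3](C1CC1)=[CH:11]2`, and the fluoro member is `O=[C:8]1[O:1][C@H:4]2[CH:7]=[CH:2][C@:9]1(F)[C:3](C1CC1)=[CH:11]2`. In each, C9 and C4 are the two bridgeheads, and three bridges of two atoms join them: C2 and C7, C3 and C11, and the lactone's C8 and O1. C9 carries the varied group, and its neighbour C3 carries the cyclopropyl ring. Nothing else differs between the two molecules.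

Now read the step itself, drawn here for the trifluoromethyl member: `O=[C:8]1[O:1][C@H:4]2[CH:7]=[CH:2][C@:9]1(C(F)(F)F)[C:3](C1CC1)=[CH:11]2>>O=[C:8]=[O:1].FC(F)(F)[c:9]1[cH:2][cH:7][cH:4][cH:11][c:3]1C1CC1`. Two bonds break, C9-C8 and C4-O1. The lactone bridge leaves as carbon dioxide, and the six remaining ring carbons end up as a benzene ring. The varied group stands directly on C9, an atom of one of those breaking bonds.

Given these structures, the forecaster reasoned that fluorine sits best on a tetrahedral carbon. It expected the fluoro reactant to lie low and its transition state to gain little as C9 flattens, which would push that barrier up. The forecaster pictured the trifluoromethyl group as jammed against its neighbours at the bridgehead. It thought the opening frame would relieve that, which should bring this member's barrier down. The forecaster concluded that the trifluoromethyl member would have the lower barrier, and it guessed a size for the gap.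

What follows is electronic energy at ωB97M-V/def2-TZVP on geometries from B3LYP-D3(BJ)/def2-SVP in the gas phase wherever nothing else is named, with each barrier counted from the reactant at its lowest located minimum. The blind forecast that the trifluoromethyl member would have the lower barrier does not hold: the barrier in electronic energy above the reactant at its lowest located minimum at ωB97M-V/def2-TZVP//B3LYP-D3(BJ)/def2-SVP in the gas phase for the trifluoromethyl member, 19.1 kcal/mol, is higher than that for the fluoro member, 16.8 kcal/mol. On the size of the gap, the blind forecast of 2.0 kcal/mol for the gap by which the trifluoromethyl member would lie below the other, both barriers taken in electronic energy above the reactant at its lowest located minimum at ωB97M-V/def2-TZVP//B3LYP-D3(BJ)/def2-SVP in the gas phase, came out 4.3 kcal/mol too large. The barrier in electronic energy above the reactant at its lowest located minimum at ωB97M-V/def2-TZVP//B3LYP-D3(BJ)/def2-SVP in the gas phase of the fluoro member lies 2.3 kcal/mol below that of the trifluoromethyl member.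

Then come the transition states. The bond to ask about is C9-C8, at the carbon that bears the varied group, and then C4-O1, at the other end of the lactone bridge. One convention comes in here: the bond orders are of Wiberg's kind, in the IAO basis, at B3LYP-D3(BJ)/def2-SVP. Taking the two bonds as a pair, at the transition state of the trifluoromethyl member, C4-O1 is further along than C9-C8. Now the second molecule: C4-O1 is further along than C9-C8 at the transition state of the fluoro member. As for where the saddle point sits on the path, the transition state is early in both members. Setting the two members side by side, the two members are about the same in the mean share of their change in bond order that the two breaking bonds have made, the share of its change in bond order that C9-C8 has made, the share of its change in bond order that C4-O1 has made and the synchronicity, all at the transition state.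

Where does the step end? There, the reaction energy in electronic energy between the separate, relaxed molecules of the two sides at ωB97M-V/def2-TZVP//B3LYP-D3(BJ)/def2-SVP in the gas phase for the trifluoromethyl member, -44.3 kcal/mol, is higher than that for the fluoro member, -46.5 kcal/mol. One last comparison concerns the barriers again: the barrier in electronic energy above the reactant at its lowest located minimum at B3LYP-D3(BJ)/def2-SVP in the gas phase for the fluoro member, 13.0 kcal/mol, is lower than that for the trifluoromethyl member, 14.2 kcal/mol.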